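In the reaction `COc1cccc(/[CH:8]=[CH:2]/[CH2:1][S:7][C:4]#[N:9])c1>>COc1cccc([C@@H:8]([CH:2]=[CH2:1])[N:9]=[C:4]=[S:7])c1`, the methylene carbon C1 carries the sulfur S7 of a thiocyanate group, and C2 joins C1 to C8, with the alkene drawn between C2 and C8. C8 bears a benzene ring with a methoxy group on it, and S7 is also joined to C4, the carbon of the cyano group, whose nitrogen is N9. On the right-hand side N9 is bonded to C8, so N9-C8 forms and S7-C1 breaks. C4-S7 rises to a double bond, as does C1-C2, while C2-C8 drops to a single bond. N9-C4 is drawn triple on the left and double on the right. As drawn, from left to right, this step is a [3,3]-sigmatropic rearrangement of an allylic cyanate or thiocyanate to an isocyanate or isothiocyanate. At the saddle point the reacting atoms C1, C2, C8, N9, C4 and S7 form a ring of six atoms.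

That saddle point and the minima on both sides were optimised at B3LYP-D3(BJ)/def2-SVP, and every other level here is a single point on those geometries. How high is the barrier at each level for this one saddle point? How far does each number lie from that of the geometry's own level? From here on, energies are given in electronic energy at B3LYP-D3(BJ)/def2-SVP in the gas phase, unless something else is named, and a barrier is counted from the reactant at its lowest located minimum.

The calculation gives the step a barrier of 17.6 kcal/mol above the reactant at its lowest located minimum, in electronic energy at B3LYP-D3(BJ)/def2-SVP in the gas phase. A single point on the optimised structures returns a barrier of 16.7 kcal/mol above the reactant at its lowest located minimum, in electronic energy at B3LYP-D3(BJ)/6-31G(d)//B3LYP-D3(BJ)/def2-SVP in the gas phase. The next single point brings a barrier of 18.2 kcal/mol above the reactant at its lowest located minimum, in electronic energy at B3LYP-D3(BJ)/def2-TZVP//B3LYP-D3(BJ)/def2-SVP in the gas phase. For the same saddle point, the third single point yields a barrier of 24.6 kcal/mol above the reactant at its lowest located minimum, in electronic energy at M06-2X/6-311+G(d,p)//B3LYP-D3(BJ)/def2-SVP in the gas phase. The last one comes to a barrier of 26.1 kcal/mol above the reactant at its lowest located minimum, in electronic energy at ωB97M-V/def2-TZVP//B3LYP-D3(BJ)/def2-SVP in the gas phase.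

And how do the two ends of the step stand against each other? The optimised minima carry a -6.8 kcal/mol reaction energy between the reactant and the product, each at its lowest located minimum, in electronic energy at B3LYP-D3(BJ)/def2-SVP in the gas phase. The single points then give a -4.2 kcal/mol reaction energy between the reactant and the product, each at its lowest located minimum, in electronic energy at B3LYP-D3(BJ)/6-31G(d)//B3LYP-D3(BJ)/def2-SVP in the gas phase and a -2.4 kcal/mol reaction energy between the reactant and the product, each at its lowest located minimum, in electronic energy at B3LYP-D3(BJ)/def2-TZVP//B3LYP-D3(BJ)/def2-SVP in the gas phase. Next come a -2.5 kcal/mol reaction energy between the reactant and the product, each at its lowest located minimum, in electronic energy at M06-2X/6-311+G(d,p)//B3LYP-D3(BJ)/def2-SVP in the gas phase and a -1.1 kcal/mol reaction energy between the reactant and the product, each at its lowest located minimum, in electronic energy at ωB97M-V/def2-TZVP//B3LYP-D3(BJ)/def2-SVP in the gas phase.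

What separates each barrier from the one at the geometry's own level? Taking the levels in the same order, in electronic energy in the gas phase, the change from B3LYP-D3(BJ)/def2-SVP to B3LYP-D3(BJ)/6-31G(d)//B3LYP-D3(BJ)/def2-SVP moves the barrier, counted from the reactant at its lowest located minimum, by 0.9 kcal/mol, which counts as about the same. Then, in electronic energy in the gas phase, the change from B3LYP-D3(BJ)/def2-SVP to B3LYP-D3(BJ)/def2-TZVP//B3LYP-D3(BJ)/def2-SVP moves the barrier, counted from the reactant at its lowest located minimum, by 0.6 kcal/mol, which counts as about the same. For the third single point, in electronic energy in the gas phase, the change from B3LYP-D3(BJ)/def2-SVP to M06-2X/6-311+G(d,p)//B3LYP-D3(BJ)/def2-SVP raises the barrier, counted from the reactant at its lowest located minimum, by 7.0 kcal/mol. For the last, in electronic energy in the gas phase, the change from B3LYP-D3(BJ)/def2-SVP to ωB97M-V/def2-TZVP//B3LYP-D3(BJ)/def2-SVP raises the barrier, counted from the reactant at its lowest located minimum, by 8.5 kcal/mol.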